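`FC(F)(F)[C:7](=[NH:3])[O:2][CH2:8]/[CH:1]=[CH:6]/F`

The ring in which the bonds change holds six atoms at the saddle point: N3, C7, O2, C8, C1 and C6, lying as a chair. The step as drawn is `FC(F)(F)[C:7](=[NH:3])[O:2][CH2:8]/[CH:1]=[CH:6]/F>>FC(F)(F)[C:7]([NH:3][C@H:6](F)[CH:1]=[CH2:8])=[O:2]`.

What can be read off the two structures? In the reactant, C7 carries the trifluoromethyl group, a double bond to N3 and a single bond to O2. O2 is joined to the methylene carbon C8, and C8 to C1, which is double-bonded to C6, the carbon that bears the fluorine. In the product, N3 is bonded to C6, and C8 is a methylene end double-bonded to C1. N3-C6 forms and O2-C8 breaks. C7-O2 rises to a double bond, and so does C8-C1. N3-C7 drops to a single bond, and so does C1-C6. As drawn, from left to right, this step is a [3,3]-sigmatropic rearrangement of an allylic imidate to an amide (the Overman type).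

Where do the structures come from? The saddle point and the minima on both sides were optimised at B3LYP-D3(BJ)/def2-SVP in the gas phase. Each of the other levels is a single point on those structures.

How high is the barrier at that level? For the energies, what follows is electronic energy at B3LYP-D3(BJ)/def2-SVP in the gas phase, with each barrier counted from the reactant at its lowest located minimum, wherever nothing else is named. Passing the saddle point costs a 31.4 kcal/mol barrier in electronic energy above the reactant at its lowest located minimum at B3LYP-D3(BJ)/def2-SVP in the gas phase.

What do the other levels give for the same saddle point? Removing nothing from the structures, the calculation arrives at a 33.6 kcal/mol barrier in electronic energy above the reactant at its lowest located minimum at B3LYP/def2-SVP//B3LYP-D3(BJ)/def2-SVP in the gas phase. Turning to the other functional, the step shows a 38.0 kcal/mol barrier in electronic energy above the reactant at its lowest located minimum at M06-2X/6-31G(d)//B3LYP-D3(BJ)/def2-SVP in the gas phase. With the remaining basis set, the saddle point stands at a 37.3 kcal/mol barrier in electronic energy above the reactant at its lowest located minimum at M06-2X/6-311+G(d,p)//B3LYP-D3(BJ)/def2-SVP in the gas phase.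

What separates the two ends of the step? The level of the geometry gives a reaction energy of -20.7 kcal/mol in electronic energy between the reactant and the product, each at its lowest located minimum at B3LYP-D3(BJ)/def2-SVP in the gas phase. Next in the same order comes a reaction energy of -20.6 kcal/mol in electronic energy between the reactant and the product, each at its lowest located minimum at B3LYP/def2-SVP//B3LYP-D3(BJ)/def2-SVP in the gas phase. The step then shows a reaction energy of -17.4 kcal/mol in electronic energy between the reactant and the product, each at its lowest located minimum at M06-2X/6-31G(d)//B3LYP-D3(BJ)/def2-SVP in the gas phase. The last level gives a reaction energy of -18.4 kcal/mol in electronic energy between the reactant and the product, each at its lowest located minimum at M06-2X/6-311+G(d,p)//B3LYP-D3(BJ)/def2-SVP in the gas phase.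

How far does each barrier lie from the one at the level of the geometry? Taking the levels in the same order, set against B3LYP-D3(BJ)/def2-SVP, B3LYP/def2-SVP//B3LYP-D3(BJ)/def2-SVP raises the barrier, counted from the reactant at its lowest located minimum, by 2.2 kcal/mol; both barriers are in electronic energy in the gas phase. For the next level, set against B3LYP-D3(BJ)/def2-SVP, M06-2X/6-31G(d)//B3LYP-D3(BJ)/def2-SVP raises the barrier, counted from the reactant at its lowest located minimum, by 6.6 kcal/mol; both barriers are in electronic energy in the gas phase. Finally, set against B3LYP-D3(BJ)/def2-SVP, M06-2X/6-311+G(d,p)//B3LYP-D3(BJ)/def2-SVP raises the barrier, counted from the reactant at its lowest located minimum, by 5.9 kcal/mol; both barriers are in electronic energy in the gas phase.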